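The question is what the step `CC(=O)N(C)[C@H:6](C)[CH2:9][O:4][C:3](C)=[O:1]>>C[C:3]([OH:1])=[O:4].CC(=O)N(C)[C:6](C)=[CH2:9]` does, bond by bond, how high its barrier stands and what its transition state looks like. A forecaster had the structures, the bonds that change, the level and the medium in front of it, and saw no number of the calculation. The step drawn here, read from left to right, is an ester pyrolysis (syn elimination of an acid from a carboxylic or carbonic ester).

The reactant `C[C:3](=[O:1])[O:4][CH2:9][C@@H:6](C)N(C)C(C)=O` is an acetate ester. Its single-bonded oxygen O4 joins the acetyl carbon C3 to the methylene carbon C9, and its carbonyl oxygen is O1. C9 is bonded to C6, and C6 bears H6, a methyl group and the nitrogen of an acetamide group that also carries a methyl group. H6-O1 forms, while H6-C6 and C9-O4 break. In the same step C6-C9 rises to a double bond, O4-C3 rises to a double bond and C3-O1 drops to a single bond. The products are acetic acid, `C[C:3](=[O:4])[OH:1]`, and the alkene `[CH2:9]=[C:6](C)N(C)C(C)=O`, which has its new double bond between C6 and C9. The atoms H6, C6, C9, O4, C3 and O1 make up the ring of six atoms at the transition state.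

The forecaster reasoned, mistakenly, that the lone pair on the amide nitrogen would stabilise positive character at C6 as C9-O4 lengthened; stretching that bond builds positive character at C9, which does not bear the nitrogen. It reasoned that the emerging double bond between C6 and C9 would be conjugated with that lone pair. The forecaster concluded that these two effects should put the barrier below that of a plain secondary acetate. The forecaster expected C9-O4 to be stretched beyond a normal single bond. It expected H6 to be partly transferred to O1. The forecaster judged that this stretching and this partial transfer should make the transition state central.

The height of the climb comes next. Unless something else is named, an energy here is an electronic energy at ωB97X-D/def2-TZVP on geometries from B3LYP-D3(BJ)/def2-SVP in the gas phase, and a barrier is counted from the minimum at the reactant end of the path. The calculation arrives at a barrier in electronic energy above the minimum at the reactant end of the path at ωB97X-D/def2-TZVP//B3LYP-D3(BJ)/def2-SVP in the gas phase that comes to 51.6 kcal/mol. The blind forecast of 40.0 kcal/mol for the barrier in electronic energy above the minimum at the reactant end of the path at ωB97X-D/def2-TZVP//B3LYP-D3(BJ)/def2-SVP in the gas phase lies 11.6 kcal/mol under the calculated value. The step as a whole comes with a reaction energy of 5.0 kcal/mol in electronic energy between the minima at the two ends of the path at ωB97X-D/def2-TZVP//B3LYP-D3(BJ)/def2-SVP in the gas phase.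

What moves at the saddle point? The computed structure has a single imaginary frequency of 1241i cm-1. Of the stretching of the three forming and breaking bonds in the imaginary mode, H6-O1 makes up 50%, and of the stretching of the three forming and breaking bonds in the imaginary mode, H6-C6 makes up 50%. For the third bond, of the stretching of the three forming and breaking bonds in the imaginary mode, C9-O4 makes up 1%.

Now the geometry. For the breaking carbon-oxygen bond the calculation has C9-O4 measuring 1.44 Å at the reactant end of the path and then C9-O4 measuring 2.08 Å at the transition state. The forecast of 2.00 Å for C9-O4 is 0.08 Å shorter than the calculated value and counts as a hit. For the moving hydrogen it has H6-C6 measuring 1.10 Å at the reactant end of the path, then H6-C6 measuring 1.31 Å at the transition state and H6-O1 measuring 1.31 Å. The forecast of 1.30 Å for H6-O1 is 0.01 Å shorter than the calculated value and counts as a hit. The reacting ring carries an angle H6-C6-C9-O4 of 4° at the transition state.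

By bond order is meant the Wiberg bond order in the IAO basis, by charge the IAO charge, at B3LYP-D3(BJ)/def2-SVP. What do the charges do on H6 and O4? The calculation assigns a charge of 0.14 e on H6 at the reactant end of the path and then a charge of 0.27 e on H6 at the transition state. For the ester oxygen it assigns a charge of -0.35 e on O4 at the reactant end of the path and then a charge of -0.47 e on O4 at the transition state.

How far have the bonds come? The hydrogen stands between H6-O1 with a bond order of 0.36 and H6-C6 with a bond order of 0.46. The heavy atoms of the ring show C9-O4 with a bond order of 0.32 and C6-C9 with a bond order of 1.32. The acetate part shows O4-C3 with a bond order of 1.50 and C3-O1 with a bond order of 1.38. C9-O4 has covered 65% of the way to its product bond order. H6-O1 has covered 51% of the way to its product bond order, and H6-C6 has covered 51% of the way to its product bond order. H6-C6 and H6-O1 are about equally far along at the transition state. On average the three forming and breaking bonds stand at 56% of their change in bond order at the transition state, with a synchronicity of 0.91 at the transition state. Along the path the bonds change in one stage. The blind forecast that the transition state would be central holds: this is a central transition state.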